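Notes to self on a four-centre fragmentation. What the forecaster could see: the drawn structures, which bonds change, the level and the medium. What it could not see: any number from the calculation.

The step is `[H]/N=[CH:2]/[CH:1]=[C:6](N)[NH2:5]>>N[C:6]#[CH:1].[H]/N=[CH:2]/[NH2:5]`. The reactant `[H]/N=[CH:2]/[CH:1]=[C:6](N)[NH2:5]` gives two products, `[CH:1]#[C:6]N` and `[H]/N=[CH:2]/[NH2:5]`. Reading the labels: C2 is the imine carbon, C1 sits between C2 and C6, and C6 carries two amino groups, one of which is N5. In the products N5 is bonded to C2. So N5-C2 forms, C1-C2 breaks and C6-N5 breaks. The reacting atoms C2, C1, C6 and N5 make a ring of four atoms at the transition state.

Now the forecast. The forecaster reasoned that a thermal four-centre rearrangement cleaving a carbon-carbon single bond and a carbon-nitrogen single bond should be intrinsically costly. It thought that the lone pair on N5 could only partly ease the shift of that nitrogen to C2. The forecaster judged that push-pull help from the amino groups and the imine would only trim the barrier, and it reasoned that the amino group remaining on C6 would do the same for the emerging triple bond. The forecaster expected the transition state to be late, with both breaking bonds considerably stretched. It guessed a length for C1-C2 and a length for C6-N5 on that reasoning.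

Then the calculation, geometry to begin with. The saddle point shows lengths of 1.52 Å for N5-C2 and 1.64 Å for C1-C2 and 2.03 Å for C6-N5 at the transition state. For what follows, by bond order is meant the Wiberg bond order in the IAO basis, by charge the IAO charge, at B3LYP-D3(BJ)/def2-SVP on the data set's geometries. The calculation gives an N5-C2 bond order of 0.88 at the transition state, next to a C1-C2 bond order of 0.75 and a C6-N5 bond order of 0.36. On the two breaking bonds: the bond order of C1-C2 at the transition state, 0.75, is larger than that of C6-N5, 0.36. On how far each has come: N5-C2 has made 73% of its change in bond order at the transition state, and C1-C2 has made 33% of its change in bond order. For the other breaking bond, C6-N5 has made 68% of its change in bond order. The comparison with the forming bond: at the transition state, N5-C2 is further along than C1-C2. As an overall figure, on average the three forming and breaking bonds stand at 58% of their change in bond order at the transition state. The calculation also gives a synchronicity of 0.79 at the transition state.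

Energies next, with the convention stated once: unless something else is named, an energy here is an electronic energy at B3LYP-D3/TZVP in the gas phase, and a barrier is counted from the reactant as the data set optimised it on its own. The energies are the RGD1 data set's own, at B3LYP-D3/TZVP; the set assigned the saddle point to this reaction with a trained classifier and reports no path followed from it at a DFT level; bond orders and charges are ours, at B3LYP-D3(BJ)/def2-SVP on the data set's geometries. The calculation gives a 94.1 kcal/mol barrier in electronic energy at B3LYP-D3/TZVP in the gas phase (above the reactant as the data set optimised it on its own). Between the two sides it gives a reaction energy of 44.7 kcal/mol in electronic energy at B3LYP-D3/TZVP in the gas phase (between the molecules of the two sides, each as the data set optimised it on its own). For the way back it gives a reverse barrier of 49.4 kcal/mol in electronic energy at B3LYP-D3/TZVP in the gas phase (above the separate products, each as the data set optimised it on its own).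

Verdicts, item by item. On the barrier: the blind forecast of 55.0 kcal/mol for the barrier in electronic energy at B3LYP-D3/TZVP in the gas phase (above the reactant as the data set optimised it on its own) came out 39.1 kcal/mol too low. On the carbon-carbon length: the blind forecast of 2.10 Å for C1-C2 at the transition state came out 0.46 Å too long. On the carbon-nitrogen length: the forecast of 1.95 Å for C6-N5 came out 0.08 Å too short, which counts as a hit. On the position of the saddle point: the blind forecast that the transition state would be late does not hold: the saddle point is central.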